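`[CH2:1]=[CH:3][CH:2]=[CH2:7].Fc1cc(F)cc(C[CH:9]=[O:4])c1`

We have two bonds to make, C1-C9 and C7-O4, and the step on the board is drawn as `[CH2:1]=[CH:3][CH:2]=[CH2:7].Fc1cc(F)cc(C[CH:9]=[O:4])c1>>Fc1cc(F)cc(C[C@@H:9]2[CH2:1][CH:3]=[CH:2][CH2:7][O:4]2)c1`. Alongside those two, C9-O4 drops to a single bond, C1-C3 and C2-C7 each drop to a single bond, and C3-C2 rises to a double bond. C1 and C7 are the two ends of the diene. C9 and O4 are the two atoms of the aldehyde group, and C9 also carries a methylene group bound to the difluorophenyl ring. The product holds a six-membered ring of C9, C1, C3, C2, C7 and O4.

As drawn, from left to right, this step is a hetero-Diels-Alder reaction of a diene with a heterodienophile.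

At the saddle point the reacting atoms form a ring of six atoms, and the shape is exo. The saddle point and the minima on both sides are optimised at B3LYP-D3(BJ)/def2-SVP in gas phase, and every other level is a single point on those geometries. Three questions go on the board. How high does the saddle point stand at each level? Where does the product side lie at each level? How far does each number stand from the one at the level of the geometry?

Energies are given in electronic energy at B3LYP-D3(BJ)/def2-SVP in the gas phase and a barrier is counted from the separated molecules, unless something else is named.

We begin with the level of the geometry, which gives a barrier of 18.4 kcal/mol at B3LYP-D3(BJ)/def2-SVP in the gas phase, in electronic energy, above the separated molecules. We then go down the board one functional after another, and within a functional one basis set after another. Beside our opening line we write a barrier of 17.2 kcal/mol at B3LYP-D3(BJ)/6-31G(d)//B3LYP-D3(BJ)/def2-SVP in the gas phase, in electronic energy, above the separated molecules. The next line carries a barrier of 20.2 kcal/mol at M06-2X/6-31G(d)//B3LYP-D3(BJ)/def2-SVP in the gas phase, in electronic energy, above the separated molecules. Under that goes a barrier of 16.5 kcal/mol at PBE0-D3(BJ)/def2-SVP//B3LYP-D3(BJ)/def2-SVP in the gas phase, in electronic energy, above the separated molecules. The line below it holds a barrier of 19.3 kcal/mol at PBE0-D3(BJ)/def2-TZVP//B3LYP-D3(BJ)/def2-SVP in the gas phase, in electronic energy, above the separated molecules. Closing the column, we write down a barrier of 24.3 kcal/mol at ωB97M-V/def2-TZVP//B3LYP-D3(BJ)/def2-SVP in the gas phase, in electronic energy, above the separated molecules.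

Now we turn to the two ends of the path and start a second column in the same order. The level of the geometry gives a reaction energy of -28.8 kcal/mol at B3LYP-D3(BJ)/def2-SVP in the gas phase, in electronic energy, between the separate, relaxed molecules of the two sides. Its neighbour on the board is a reaction energy of -28.9 kcal/mol at B3LYP-D3(BJ)/6-31G(d)//B3LYP-D3(BJ)/def2-SVP in the gas phase, in electronic energy, between the separate, relaxed molecules of the two sides. The next entry is a reaction energy of -35.3 kcal/mol at M06-2X/6-31G(d)//B3LYP-D3(BJ)/def2-SVP in the gas phase, in electronic energy, between the separate, relaxed molecules of the two sides. Under it we put a reaction energy of -37.5 kcal/mol at PBE0-D3(BJ)/def2-SVP//B3LYP-D3(BJ)/def2-SVP in the gas phase, in electronic energy, between the separate, relaxed molecules of the two sides. Then comes a reaction energy of -32.1 kcal/mol at PBE0-D3(BJ)/def2-TZVP//B3LYP-D3(BJ)/def2-SVP in the gas phase, in electronic energy, between the separate, relaxed molecules of the two sides. The column closes with a reaction energy of -29.2 kcal/mol at ωB97M-V/def2-TZVP//B3LYP-D3(BJ)/def2-SVP in the gas phase, in electronic energy, between the separate, relaxed molecules of the two sides.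

Back to the saddle point, then, and to our third question. We hold each single point against the level of the geometry, line by line, in the order of the first column. On the opening line, from B3LYP-D3(BJ)/def2-SVP to B3LYP-D3(BJ)/6-31G(d)//B3LYP-D3(BJ)/def2-SVP the barrier, counted from the separated molecules, falls by 1.2 kcal/mol; both barriers are in electronic energy in the gas phase. On the line below, from B3LYP-D3(BJ)/def2-SVP to M06-2X/6-31G(d)//B3LYP-D3(BJ)/def2-SVP the barrier, counted from the separated molecules, rises by 1.8 kcal/mol; both barriers are in electronic energy in the gas phase. Going on down the column, from B3LYP-D3(BJ)/def2-SVP to PBE0-D3(BJ)/def2-SVP//B3LYP-D3(BJ)/def2-SVP the barrier, counted from the separated molecules, falls by 1.9 kcal/mol; both barriers are in electronic energy in the gas phase. The next line reads across the same way: from B3LYP-D3(BJ)/def2-SVP to PBE0-D3(BJ)/def2-TZVP//B3LYP-D3(BJ)/def2-SVP the barrier, counted from the separated molecules, moves by 0.9 kcal/mol: the two values count as about the same; both barriers are in electronic energy in the gas phase. At the foot of the column, from B3LYP-D3(BJ)/def2-SVP to ωB97M-V/def2-TZVP//B3LYP-D3(BJ)/def2-SVP the barrier, counted from the separated molecules, rises by 5.9 kcal/mol; both barriers are in electronic energy in the gas phase.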